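Pentafluoroethyl member: `[CH:5]#[N+:6][CH2-:9].FC(F)(F)C(F)(F)[CH:1]=[CH2:7]>>FC(F)(F)C(F)(F)[C@H:1]1[CH:5]=[N:6][CH2:9][CH2:7]1`

Cyanomethyl member: `[CH:5]#[N+:6][CH2-:9].N#CC[CH:1]=[CH2:7]>>N#CC[C@H:1]1[CH:5]=[N:6][CH2:9][CH2:7]1`

The two reactions shown share their class: either one, taken from left to right as drawn, is a 1,3-dipolar cycloaddition of a nitrile ylide to an alkene.

Same in both reactions: the nitrile ylide on the left-hand side. N6 carries the positive charge and a triple bond to the terminal carbon C5, and C9 is a negatively charged methylene carbon on N6. Its partner on the left-hand side is an alkene with one group on it, the double bond running between C1 and the terminal methylene carbon C7. The right-hand side of each reaction is one uncharged molecule, a five-membered ring running C1, C5, N6, C9, C7, with its one double bond at N6. Two bonds are new on the right: C5-C1 and C9-C7. C1-C7 drops to a single bond, the ylide's triple bond is a double bond in the ring, and both formal charges are gone. The one change from member to member is the group on C1: pentafluoroethyl in the pentafluoroethyl member, cyanomethyl in the cyanomethyl member. On the left-hand side it stands on an alkene carbon, on the right-hand side on the ring carbon joined to C5 and C7: on both sides directly on C1, an atom whose bonds change. The atom attached to C1 is a carbon with two fluorines that carries the trifluoromethyl group in one member, and a methylene carbon that carries the cyano group in the other. No atom of either group has a bond that changes.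

Either member's reaction energy is a difference between the separate, relaxed molecules of the two sides: right-hand side less left-hand side; in the solvent model no structure is relaxed again: reactants and products stand as optimised in the gas phase; reaction energies are ranked with their signs, the more negative being the lower, and not ranked at 1.0 kcal/mol or less apart; neither the kind of energy nor the level changes: each number is an electronic reaction energy at B3LYP-D3(BJ)/def2-SVP. Taken in the gas phase, the reaction energy is -73.5 kcal/mol in the pentafluoroethyl member's case and -70.5 kcal/mol in the cyanomethyl member's; the difference comes to 3.0 kcal/mol, and the lower value belongs to the pentafluoroethyl member. The reaction energies in a conductor-like polarizable continuum model of toluene are -73.1 kcal/mol (the pentafluoroethyl member) and -70.5 kcal/mol (the cyanomethyl member); the two differ by 2.6 kcal/mol, with the pentafluoroethyl member the lower. Subtracting the pentafluoroethyl member's reaction energy from the cyanomethyl member's gives the energy of a formal exchange: the cyanomethyl member's reaction forwards, the pentafluoroethyl member's backwards. The step from the gas phase to the conductor-like model of toluene changes the reaction energy of the pentafluoroethyl member by +0.4 kcal/mol and that of the cyanomethyl member by 0.0 kcal/mol; the difference reads +3.0 kcal/mol in the gas phase and +2.6 kcal/mol in the conductor-like model of toluene and so changes by 0.4 kcal/mol. Within the class (328 counted pairs from 315 reactions), by size, reaction energies shift by 0.3 kcal/mol in the median and differences change by 0.2 kcal/mol; eight in ten differences change by no more than 0.3 kcal/mol; of 225 pairs with a lower member in the gas phase, that member is still the lower in the conductor-like model of toluene in 220, the other one in none, and the call is too close in 5; this pair is one of the pairs counted for the class. On a further pair from this class, estimate the difference in the conductor-like model of toluene by the one in the gas phase; eight times out of ten the two lie within 0.3 kcal/mol; the ranking is kept in 220 of 225 ranked pairs; single reaction energies are shifted more, but less than twice as much: 0.3 kcal/mol against 0.2 kcal/mol in the median; whether the continuum model is right in itself, these counts do not say. For this pair the rule is off by 0.4 kcal/mol, a miss outside the 0.3 kcal/mol that covers eight pairs in ten; and the pentafluoroethyl member keeps the lower reaction energy from the gas phase to the conductor-like model of toluene.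

How often such an estimate holds was counted on some computed cases of the class; for further cases it may hold less often.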